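`FC(F)(F)[C:5]1=[C:7](c2ccccc2)[CH2:4][C:8](=[O:6])[CH2:9]1`

A trifluoromethyl group stands on C5 and a phenyl group on C7, and these two carbons are the alkene carbons of a five-membered cyclic ketone. The reaction as drawn is `FC(F)(F)[C:5]1=[C:7](c2ccccc2)[CH2:4][C:8](=[O:6])[CH2:9]1>>[O+:6]#[C-:8].FC(F)(F)[C:5]([C:7](c1ccccc1)=[CH2:4])=[CH2:9]`. As drawn, from left to right, this step is a cheletropic loss of carbon monoxide from a cyclic ketone to a diene.

Read around the ring, the atoms are C8, C4, C7, C5 and C9. The ketone carbon C8 bears O6 through a double bond and is bonded to the two methylene carbons C4 and C9. Each of these methylene carbons carries two hydrogens and no other substituent. C4 is bonded to C7, the carbon that bears the phenyl group; C9 is bonded to C5, the carbon that bears the trifluoromethyl group. The two methylene carbons are therefore different in their neighbours, and the ketone has two distinct ring bonds to C8. Two bonds break, C4-C8 and C9-C8, and both of them end at the ketone carbon. No new sigma bond forms between atoms that were apart in the ketone. C4-C7 rises to a double bond, C5-C9 rises to a double bond, and C7-C5 drops to a single bond. No bond within the phenyl group or the trifluoromethyl group changes. Between C8 and O6, the double bond of the ketone stands against a triple bond in carbon monoxide, which is drawn with a formal negative charge on C8 and a formal positive charge on O6. The new diene is an open chain, with C4 and C9 as its two methylene ends.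

Gas phase, electronic energies, barriers from the reactant at its lowest located minimum; the geometries come from B3LYP-D3(BJ)/def2-SVP. The barrier of this step: 55.6 kcal/mol at B3LYP-D3(BJ)/def2-SVP; 52.0 kcal/mol at B3LYP-D3(BJ)/def2-TZVP; the move, -3.6 kcal/mol. Of its class 378 steps are computed alike: for them that move has a median of -3.5 kcal/mol, and eight of ten lie between -4.0 kcal/mol and -2.7 kcal/mol: this step lies inside that span. In eight of ten or more of these steps the class's median, added to the barrier at B3LYP-D3(BJ)/def2-SVP, gave the barrier at B3LYP-D3(BJ)/def2-TZVP to within 0.8 kcal/mol: on a next step of the class computed alike allow for that much. Tried on this step: 52.1 kcal/mol expected, 52.0 kcal/mol found at B3LYP-D3(BJ)/def2-TZVP: off by 0.1 kcal/mol, inside the allowance.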